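The bonds to be made and broken are read off the labels in `Br[C:8]([CH:2]=[C:1]=[O:6])=[O:9].[CH:5]#[CH:4]>>Br[c:8]1[cH:2][c:1](=[O:6])[cH:4][cH:5][o:9]1`. As drawn, from left to right, this step is a [4+2] cycloaddition of an alpha-oxoketene with an alkyne to a 4H-pyran-4-one. Two bonds form, O9-C5 and C1-C4, and none breaks outright. In the ketene `[O:6]=[C:1]=[CH:2][C:8](=[O:9])Br`, C1 carries O6 by a double bond and is doubly bonded to C2, which bears one hydrogen and is joined to C8; C8 carries the bromine and a double bond to O9. The alkyne `[CH:5]#[CH:4]` is acetylene, with one hydrogen on each of C4 and C5. O9-C8 drops to a single bond, C2-C1 drops to a single bond, and C8-C2 rises to a double bond. C5-C4, a triple bond in acetylene, stands as a double bond in `[O:6]=[c:1]1[cH:4][cH:5][o:9][c:8](Br)[cH:2]1`, whose ring has six members: O9, C8, C2, C1, C4 and C5. A barrier is counted from the separated molecules; every structure stays as optimised in the gas phase; a solvent model changes the energy alone; one level serves throughout, B3LYP-D3(BJ)/def2-SVP, and the energies are electronic. This step's barrier stands at 16.6 kcal/mol in the gas phase and at 18.6 kcal/mol in a conductor-like polarizable continuum model of acetonitrile, a shift of +2.0 kcal/mol with the change of medium. Among the steps counted for the class, 277 in all, the shifts centre on a median of +2.6 kcal/mol, with eight of ten inside +1.4 kcal/mol to +3.3 kcal/mol; this step is one of the counted; it lies within that span. Turning to a further step of this class, the barrier in the conductor-like model of acetonitrile is estimated as the one in the gas phase plus 2.6 kcal/mol, the margin being 1.2 kcal/mol, the farthest that the span runs from its median; that margin is on the change of medium alone. Carried out on this step, the rule gives 16.6 kcal/mol plus 2.6 kcal/mol, that is 19.2 kcal/mol; in the conductor-like model of acetonitrile the calculation finds 18.6 kcal/mol; the gap, 0.6 kcal/mol, lies inside the margin; with nothing added the gap would be 2.0 kcal/mol. This step's gas-phase barrier is better taken from ωB97M-V/def2-TZVP, which on the same geometries gives 24.3 kcal/mol.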